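The methyl member: `C[N:4]=[N+:8]=[N-:9].c1coc([C:5]#[CH:7])n1>>C[n:4]1[n:8][n:9][c:5](-c2ncco2)[cH:7]1`. The methoxymethyl member: `COC[N:4]=[N+:8]=[N-:9].c1coc([C:5]#[CH:7])n1>>COC[n:4]1[n:8][n:9][c:5](-c2ncco2)[cH:7]1`. The pair shown is made of two reactions of a single class: each time, from left to right as drawn, a 1,3-dipolar cycloaddition of an azide to an alkyne.

The single change between the two lies on N4 of the azide: the methyl member has a methyl group there, the methoxymethyl member a methoxymethyl group. The left-hand side of each member holds two separate molecules. One is the azide, a chain of N4, N8 and N9 joined by two double bonds, with a formal positive charge on N8 and a formal negative charge on N9. The other is the alkyne, whose triple bond C7-C5 has a hydrogen on C7 and an oxazole ring on C5. The right-hand side of each member is one molecule, a triazole whose five-membered ring consists of N4, N8, N9, C5 and C7. It has two bonds that the left-hand side lacks, N4-C7 and N9-C5, and these close the ring. Gone are the triple bond C7-C5, the double bonds N4-N8 and N8-N9, and the formal charges; each of these atom pairs stays bonded within the ring. On both sides the changed group sits directly on N4, an atom whose bonds change: at the end of the azide chain on the left, on a ring nitrogen on the right. In the methoxymethyl member its methylene carbon stands on N4, and the oxygen and terminal methyl lie further off.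

Lower means further towards the negative; at 1.0 kcal/mol or less apart, two reaction energies are too close to call; right-hand side less left-hand side, taken between the separate, relaxed molecules of the two sides: that is either member's reaction energy; only the level changes; the reaction energies stay electronic and in the gas phase; the four numbers rest on the structures optimised at B3LYP-D3(BJ)/def2-SVP. For the reaction energy at B3LYP-D3(BJ)/def2-SVP the calculation returns -78.3 kcal/mol for the methyl member and -77.5 kcal/mol for the methoxymethyl member; the two differ by 0.8 kcal/mol: too close to call. The methyl member's reaction energy at ωB97M-V/def2-TZVP amounts to -79.3 kcal/mol, the methoxymethyl member's to -78.1 kcal/mol: the methyl member is lower in reaction energy by 1.2 kcal/mol. The difference, the methoxymethyl member's reaction energy less the methyl member's, is itself a reaction energy: that of a formal exchange, the methoxymethyl member's reaction run forwards and the methyl member's run backwards. The methyl member's reaction energy shifts by -1.0 kcal/mol between B3LYP-D3(BJ)/def2-SVP and ωB97M-V/def2-TZVP; the methoxymethyl member's shifts by -0.6 kcal/mol; the difference between the two changes by 0.4 kcal/mol, from +0.8 kcal/mol to +1.2 kcal/mol. From 327 reactions of this class 420 pairs were formed and counted: a reaction energy shifts by 0.6 kcal/mol in the median, a difference by 0.4 kcal/mol (sizes only); eight in ten differences change by 0.8 kcal/mol at most; ranking is possible at B3LYP-D3(BJ)/def2-SVP for 264 pairs: at ωB97M-V/def2-TZVP the ranking comes out the same in 237, opposite in none, too close to call in 27; this pair is one of the pairs counted for the class. Looking ahead to the next pair of this class, estimate the difference at ωB97M-V/def2-TZVP by the one at B3LYP-D3(BJ)/def2-SVP; eight times out of ten the two lie within 0.8 kcal/mol; of the 264 ranked pairs the ranking survives in 237; for a single reaction energy the median shift is 0.6 kcal/mol: above a difference's 0.4 kcal/mol, yet under twice that; the counts compare one setting with the other and give no verdict on either level. For this pair the rule is off by 0.4 kcal/mol, a miss within the 0.8 kcal/mol that covers eight pairs in ten; no ranking can be given at B3LYP-D3(BJ)/def2-SVP; at ωB97M-V/def2-TZVP the methyl member is the lower.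

How often such an estimate holds was counted on some computed cases of the class; for further cases it may hold less often.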